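Bonds to make and break, with the labels on the reacting atoms: `O=[c:4]1[o:2][c:1](-c2ccc(C3CCC3)s2)[n:7][s:9]1>>O=[C:4]=[O:2].c1cc([C:1]#[N+:7][S-:9])sc1C1CCC1`. The step drawn here, read from left to right, is a loss of carbon dioxide from a 1,3,4-oxathiazol-2-one to a nitrile sulfide.

Note to self: two bonds break, C1-O2 and S9-C4, and the drawing has no new bond between atoms that started apart. The left side is one molecule, `O=[c:4]1[o:2][c:1](-c2ccc(C3CCC3)s2)[n:7][s:9]1`: a five-membered ring running C1, O2, C4, S9, N7 and back to C1. C4 sits between O2 and S9 in that ring and also carries an unlabelled exocyclic oxygen as a carbonyl. C1 is bound to O2 and N7 inside the ring, and outside it to a thiophene ring, through a thiophene carbon next to that ring's sulfur. The other carbon next to the thiophene sulfur bears a cyclobutyl group. Careful with the two sulfurs: the thiophene sulfur is a different atom from S9. N7 links C1 to S9 in the five-membered ring.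

The right side is two separate molecules. One is `O=[C:4]=[O:2]`, where C4 has two partners, the unlabelled oxygen and O2, and C4-O2 rises to a double bond. The other is `[S-:9][N+:7]#[C:1]c1ccc(C2CCC2)s1`, with an open chain of C1, N7 and S9 attached to the thiophene ring. C1 and N7 are triply bonded there. N7 carries a formal plus charge and S9 a formal minus charge. S9 is terminal, with N7 as its one neighbour.

Electronic energies in the gas phase are used throughout; by reaction energy is meant the difference between the separate, relaxed molecules of the two sides; both levels are run on one set of geometries, from B3LYP-D3(BJ)/def2-SVP. From B3LYP-D3(BJ)/def2-SVP to B3LYP-D3(BJ)/def2-TZVP this step's reaction energy goes from 13.3 kcal/mol to 10.9 kcal/mol; the shift is -2.4 kcal/mol. Within the class, over 261 counted steps, the shift has its median at -2.9 kcal/mol; -3.2 kcal/mol to -2.2 kcal/mol holds eight of ten; this step, one of those counted, lies inside that span. For a further step of this class, its reaction energy at B3LYP-D3(BJ)/def2-SVP less 2.9 kcal/mol stands for the one at B3LYP-D3(BJ)/def2-TZVP, usually to within 0.7 kcal/mol, as far as that span reaches from the median; the margin is on the shift between the two levels alone, not on how accurate either level is. This step by the rule: 13.3 kcal/mol less 2.9 kcal/mol comes to 10.4 kcal/mol, where B3LYP-D3(BJ)/def2-TZVP gives 10.9 kcal/mol; 0.5 kcal/mol apart, inside the margin.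

How often such an estimate holds was counted on some computed cases of the class; for further cases it may hold less often.

B3LYP-D3(BJ)/def2-TZVP puts this step's reaction energy too low: on the same geometries ωB97M-V/def2-TZVP gives +21.9 kcal/mol.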